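Question: for the addition of `C=CC(=O)OC` to `ClC1=CC=CC1`, which bonds change, and what barrier does each of the three levels assign to the one saddle point?

Answer. Start with the groups on the reacting atoms, read from `Cl[C:1]1=[CH:8][CH:3]=[CH:9]C1.COC(=O)[CH:6]=[CH2:4]>>COC(=O)[C@H:6]1[C@@H:9]2C[C@@:1](Cl)([CH:8]=[CH:3]2)[CH2:4]1`. In the five-membered ring, C1 carries the chlorine and is joined to the ring methylene group, and C9 at the other end of the C1, C8, C3, C9 chain is joined to that same methylene group and bears a hydrogen. C8 and C3 each bear a hydrogen. In the acrylate, C6 carries the methyl ester group and C4 is the unsubstituted methylene end.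

The product `COC(=O)[C@@H:6]1[CH2:4][C@:1]2(Cl)[CH:8]=[CH:3][C@H:9]1C2` has C4 attached to the chlorine-bearing carbon and C6 attached to C9. Two bonds form: C1-C4 forms and C9-C6 forms. C1-C8 drops to a single bond, C3-C9 drops to a single bond, and C4-C6 drops to a single bond, while C8-C3 rises to a double bond. At the saddle point the reacting atoms make a ring of six atoms, the arrangement is endo, and the diene unit is s-cis.

How high is the barrier, and how does the number depend on the level that is named with it? For the convention, the level is B3LYP-D3(BJ)/def2-SVP in the gas phase and the energies are given in electronic energy, unless something else is named; a barrier is counted from the separated molecules. The geometries were optimised at that level, and the other two levels are single points on them. For the geometry's own level the calculation finds a 7.2 kcal/mol barrier in electronic energy above the separated molecules at B3LYP-D3(BJ)/def2-SVP in the gas phase, and the step as a whole has a -29.2 kcal/mol reaction energy in electronic energy between the separate, relaxed molecules of the two sides at B3LYP-D3(BJ)/def2-SVP in the gas phase.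

Next comes the level of the same name with the D3(BJ) term left out. Here the result is a 17.5 kcal/mol barrier in electronic energy above the separated molecules at B3LYP/def2-SVP//B3LYP-D3(BJ)/def2-SVP in the gas phase. As for the shift, set against B3LYP-D3(BJ)/def2-SVP, B3LYP/def2-SVP//B3LYP-D3(BJ)/def2-SVP raises the barrier, counted from the separated molecules, by 10.4 kcal/mol, both in electronic energy in the gas phase. The product side comes out with a -20.1 kcal/mol reaction energy in electronic energy between the separate, relaxed molecules of the two sides at B3LYP/def2-SVP//B3LYP-D3(BJ)/def2-SVP in the gas phase.

The third level differs in both parts of its name. It assigns the step a 13.2 kcal/mol barrier in electronic energy above the separated molecules at ωB97X-D/6-311+G(d,p)//B3LYP-D3(BJ)/def2-SVP in the gas phase, along with a -32.4 kcal/mol reaction energy in electronic energy between the separate, relaxed molecules of the two sides at ωB97X-D/6-311+G(d,p)//B3LYP-D3(BJ)/def2-SVP in the gas phase. Set against B3LYP-D3(BJ)/def2-SVP, ωB97X-D/6-311+G(d,p)//B3LYP-D3(BJ)/def2-SVP raises the barrier, counted from the separated molecules, by 6.0 kcal/mol, both in electronic energy in the gas phase.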